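Start with the drawing: `COC(=O)C[N+:9](=[CH2:2])[O-:4].CO/[CH:1]=[CH:3]/C#N>>COC(=O)C[N:9]1[CH2:2][C@H:1](OC)[C@@H:3](C#N)[O:4]1`. What sits on the reacting atoms? On the left, N9 carries a formal positive charge and O4, bonded to it, a formal negative one. N9 also holds the methylene carbon C2 by a double bond, and its third substituent is a methylene group bearing a methyl ester. On the right you have a carbon-carbon double bond, C1-C3. C1 bears a methoxy group, C3 bears a cyano group, and each of these two carbons carries one hydrogen.

As drawn, from left to right, this step is a 1,3-dipolar cycloaddition of a nitrone to an alkene.

Which bonds change? Two new bonds appear: C2-C1 forms and O4-C3 forms. C2-N9 drops to a single bond, and so does C1-C3. The product is a ring of five atoms: N9, C2, C1, C3 and O4. The ester arm stays on N9, the methoxy group on C1 and the cyano group on C3. The saddle point on this path is the endo one, with the cyano group as the reference.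

Now, when you say "the barrier" of this saddle point, which number do you mean? How high is it, and what becomes of it when you swap the energy method on the same geometries? Let us fix the terms: here the level is ωB97M-V/def2-TZVP//B3LYP-D3(BJ)/def2-SVP in the gas phase, energies are told in electronic energy and a barrier is measured from the separated molecules, save where something else is named. Your reference value is a barrier that comes to 15.0 kcal/mol in electronic energy above the separated molecules at ωB97M-V/def2-TZVP//B3LYP-D3(BJ)/def2-SVP in the gas phase.

Now keep the structures and change only the method. What do you get? The barrier in electronic energy above the separated molecules in the gas phase, always with the saddle point and the minima on both sides as optimised at B3LYP-D3(BJ)/def2-SVP, comes to 7.6 kcal/mol at B3LYP-D3(BJ)/def2-SVP, 7.0 kcal/mol at B3LYP-D3(BJ)/6-31G(d), 13.1 kcal/mol at M06-2X/6-311+G(d,p), 10.6 kcal/mol at ωB97X-D/def2-SVP and 15.0 kcal/mol at ωB97M-V/def2-TZVP. How does each value compare with the one from the level that produced the geometries? Take the first comparison: from B3LYP-D3(BJ)/def2-SVP to B3LYP-D3(BJ)/6-31G(d)//B3LYP-D3(BJ)/def2-SVP the barrier, counted from the separated molecules, moves by 0.6 kcal/mol: the two values count as about the same; both barriers are in electronic energy in the gas phase. Next, from B3LYP-D3(BJ)/def2-SVP to M06-2X/6-311+G(d,p)//B3LYP-D3(BJ)/def2-SVP the barrier, counted from the separated molecules, rises by 5.5 kcal/mol; both barriers are in electronic energy in the gas phase. And for the third comparison, from B3LYP-D3(BJ)/def2-SVP to ωB97X-D/def2-SVP//B3LYP-D3(BJ)/def2-SVP the barrier, counted from the separated molecules, rises by 3.0 kcal/mol; both barriers are in electronic energy in the gas phase.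

Where does the step lead? The step has a -15.1 kcal/mol reaction energy in electronic energy between the minima at the two ends of the path at ωB97M-V/def2-TZVP//B3LYP-D3(BJ)/def2-SVP in the gas phase. The calculation also gives a -8.1 kcal/mol reaction energy in electronic energy between the minima at the two ends of the path at B3LYP-D3(BJ)/def2-SVP in the gas phase.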